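Let us start with what the forecaster had in front of it. It could see the structures, the bonds that change, the level, the medium and the question put to it, and it could see no number from the calculation. We put the same things on the board, so that we stand where it stood. The step as drawn: `O=[C:7]1[CH2:4][C:1](Cl)=[C:3](c2ccccc2)[CH2:5][O:6]1>>O=[C:7]=[O:6].Cl[C:1](=[CH2:4])[C:3](c1ccccc1)=[CH2:5]`.

As drawn, from left to right, this step is a retro-hetero-Diels-Alder loss of carbon dioxide from a 3,6-dihydro-2-pyranone to a diene.

We read the ring off the left-hand side. It has six atoms: C7, C4, C1, C3, C5 and O6. C7 carries the carbonyl oxygen outside the ring and is joined to O6 and C4. The chlorine stands on C1, the phenyl group stands on C3, and C1 and C3 share the ring double bond. C4 and C5 are the two methylene carbons. Now the right-hand side. Two ring bonds break, C4-C7 and C5-O6. C4-C1 rises to a double bond, and so does C3-C5, while C1-C3 drops to a single bond. O6-C7 rises to a double bond, and carbon dioxide leaves the diene behind.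

From here we follow the reasoning of the forecaster. The forecaster reasoned that two sigma bonds must stretch a long way before the strong double bonds of the products pay anything back. It argued that the loss of carbon dioxide should help, and it expected the chlorine and the phenyl group to ease the climb through conjugation in the developing diene. The forecaster weighed these costs and gains into one figure for the barrier. The forecaster judged the carbon-oxygen bond to be the weaker and more polar of the two. It expected C5-O6 to be clearly the longer bond at the transition state, while C4-C7 should keep more of its bonding. The forecaster assigned each of the two distances a figure. The forecaster reasoned that both bonds must be largely broken before the new pi system forms, and it concluded that the transition state should sit late on the path.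

Now the calculation, and height comes before shape. One convention for the board: barriers are counted from the minimum at the reactant end of the path; unless something else is named they are given in electronic energy, in the gas phase, at ωB97M-V/def2-TZVP//B3LYP-D3(BJ)/def2-SVP. The overall balance of the step is a reaction energy in electronic energy between the minima at the two ends of the path at ωB97M-V/def2-TZVP//B3LYP-D3(BJ)/def2-SVP in the gas phase that comes to -0.2 kcal/mol. And the pass that lies between the two ends?

On the geometries optimised at B3LYP-D3(BJ)/def2-SVP, the saddle point's and those of the minima on both sides, the barrier in electronic energy above the minimum at the reactant end of the path in the gas phase comes to 40.3 kcal/mol at B3LYP-D3(BJ)/def2-SVP, 40.9 kcal/mol at B3LYP/6-31G(d), 39.8 kcal/mol at B3LYP-D3(BJ)/6-31G(d), 49.5 kcal/mol at M06-2X/6-31G(d) and 45.6 kcal/mol at ωB97M-V/def2-TZVP. The blind forecast of 39.0 kcal/mol for the barrier in electronic energy above the minimum at the reactant end of the path at ωB97M-V/def2-TZVP//B3LYP-D3(BJ)/def2-SVP in the gas phase was 6.6 kcal/mol too low.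

Next comes the geometry of that saddle point. We take the carbon-carbon bond. The optimised structures have a C4-C7 distance of 1.52 Å at the reactant end of the path and a C4-C7 distance of 1.77 Å at the transition state. The forecast of 2.10 Å for C4-C7 was 0.33 Å too long. For the carbon-oxygen bond, the calculation has a C5-O6 distance of 1.42 Å at the reactant end of the path and a C5-O6 distance of 2.20 Å at the transition state. The forecast of 2.40 Å for C5-O6 was 0.20 Å too long.

The motion across the pass belongs to a single imaginary frequency of 517i cm-1. C4-C7 makes up 59% of the stretching of the two breaking bonds in the imaginary mode, and C5-O6 makes up 41% of the stretching of the two breaking bonds in the imaginary mode.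

Then the shape of the transition state, which needs a measure of bonding. By bond order is meant the Wiberg bond order in the IAO basis, by charge the IAO charge, at B3LYP-D3(BJ)/def2-SVP. The two breaking bonds show a C4-C7 bond order of 0.61 at the transition state and a C5-O6 bond order of 0.27. The two terminal bonds of the emerging diene show a C4-C1 bond order of 1.28 and a C3-C5 bond order of 1.49. The central bond of that diene and the ring bond that ends up in the carbon dioxide show a C1-C3 bond order of 1.32 and an O6-C7 bond order of 1.51. How far has each breaking bond travelled? C4-C7 has covered 36% of the way to its product bond order, and C5-O6 has covered 72% of the way to its product bond order. Along the path the bonds change in one stage, and along the path C4-C7 lags behind C5-O6. On average the two breaking bonds stand at 54% of their change in bond order at the transition state. The blind forecast that the transition state would be late does not hold: the transition state is central.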